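Let us begin with what the forecaster could see and what it could not. It had the drawn structures, the list of bonds that change, the level, the medium and the question; it had no number from the calculation. On the board we write what it saw: `C[C@@H:2]1[N:6]([CH3:9])[C@@H:3]1C#N>>C/[CH:2]=[N:6]/[C@@H:3](C#N)[CH3:9]`.

The left-hand molecule holds a three-membered ring. Its ring atoms are C2, C3 and N6. C2 carries a methyl group, C3 carries the cyano group, and N6 carries the methyl group C9. On the right the ring is gone: C2 and N6 are joined by a double bond, and N6 is joined to C3, which now holds both the cyano group and C9. Reading the two sides against each other, we see that C3-C9 forms, C2-C3 breaks, N6-C9 breaks and C2-N6 rises to a double bond. The methyl group C9 thus moves from N6 to C3.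

Now the forecaster's reasoning. The forecaster judged the methyl group a poor migrating group. It expected a shift from nitrogen to carbon with ring cleavage in the same step to be costly. The forecaster reasoned that opening the ring and forming the carbon-nitrogen double bond would pay off only once the ring bond was largely gone. The transition state should therefore lie toward the product. At that point C2-C3 should be essentially broken, and N6-C9 should be stretched but still not severed. The methyl group should bridge N6 and C3. The forecaster concluded that the transition state would be late. It guessed a value for the barrier and a value for each of those two distances.

We turn to the calculation, where the saddle point of this step has a single imaginary frequency of 688i cm-1. Before any height goes on the board, we fix the convention: the level is ωB97M-V/def2-TZVP//B3LYP-D3(BJ)/def2-SVP in the gas phase and the energies are given in electronic energy, unless something else is named; a barrier is counted from the minimum at the reactant end of the path. How high is the climb? Keeping the structures of the saddle point and of the minima on both sides as B3LYP-D3(BJ)/def2-SVP gave them, the barrier in electronic energy above the minimum at the reactant end of the path in the gas phase is 96.6 kcal/mol at B3LYP-D3(BJ)/def2-SVP, 94.9 kcal/mol at M06-2X/def2-TZVP and 93.5 kcal/mol at ωB97M-V/def2-TZVP. The blind forecast of 68.0 kcal/mol for the barrier in electronic energy above the minimum at the reactant end of the path at ωB97M-V/def2-TZVP//B3LYP-D3(BJ)/def2-SVP in the gas phase lies 25.5 kcal/mol under the calculated value. Across the whole step the calculation gives a -15.6 kcal/mol reaction energy in electronic energy between the minima at the two ends of the path at ωB97M-V/def2-TZVP//B3LYP-D3(BJ)/def2-SVP in the gas phase.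

Now the ring bond. The optimised structures have a C2-C3 distance of 1.51 Å at the reactant end of the path and a C2-C3 distance of 1.52 Å at the transition state. The forecast of 2.30 Å for C2-C3 is 0.78 Å longer than the calculated value.

We go on to the bond between nitrogen and the methyl group, with an N6-C9 distance of 1.45 Å at the reactant end of the path and an N6-C9 distance of 1.96 Å at the transition state. The forecast of 1.95 Å for N6-C9 is 0.01 Å shorter than the calculated value and counts as a hit.

The third bond is the new one, and here we have a C3-C9 distance of 1.87 Å and a C3-C9 distance of 1.54 Å at the product end of the path.

How far has each bond come at the saddle point? For that we need a new measure: the bond orders are of Wiberg's kind, in the IAO basis and the charges are IAO charges, at B3LYP-D3(BJ)/def2-SVP. The saddle point carries a bond order of 0.53 for C3-C9 at the transition state, a bond order of 0.85 for C2-C3 and a bond order of 0.40 for N6-C9. The fourth bond on our list shows a bond order of 1.11 for C2-N6. C3-C9 stands at 53% of its change in bond order, while C2-C3 stands at 8% of its change in bond order. N6-C9 stands at 61% of its change in bond order, and on average the three forming and breaking bonds stand at 41% of their change in bond order. On the nitrogen atom we note a charge of -0.25 e on N6 at the reactant end of the path and a charge of -0.39 e on N6 at the transition state. Along the path the bonds change in one stage. The look of the saddle point as a whole: the blind forecast that the transition state would be late does not hold: this is a central transition state.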